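Bonds to make and break, by label, all read off this drawing: `[N-:2]=[N+:6]=[O:1].CC(=O)O[C:3]1=[CH:8]CCCC1>>CC(=O)O[C@:3]12CCCC[C@H:8]1[O:1][N:6]=[N:2]2`. The step drawn here, read from left to right, is a 1,3-dipolar cycloaddition of nitrous oxide to an alkene. Two bonds form: O1-C8 and N2-C3. No bond breaks outright. O1-N6 drops to a single bond, and C8-C3 drops to a single bond. N2-N6 is drawn as a double bond on both sides of the arrow.

Now the two molecules. Nitrous oxide, `[N-:2]=[N+:6]=[O:1]`, is a chain of three atoms with a double bond drawn at each link: N2 at one end with a formal minus charge, N6 in the middle with a formal plus charge, O1 at the other end with no formal charge. It has no substituents at all. The alkene, `CC(=O)O[C:3]1=[CH:8]CCCC1`, is a six-membered carbon ring with one double bond, between C3 and C8. C3 carries an acetoxy group through the ester oxygen, plus a ring methylene, and has no hydrogen. C8 carries one hydrogen and a ring methylene. The ring holds four methylene groups in all, and none of them has a bond that changes; the same goes for the acetyl part of the ester.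

Note the pairing: the oxygen end of the chain goes to the carbon with the hydrogen, and the nitrogen end goes to the carbon with the acetoxy group. At the saddle point the reacting atoms form a ring of five atoms.

New in `CC(=O)O[C@:3]12CCCC[C@H:8]1[O:1][N:6]=[N:2]2`: a five-membered ring of O1, N6, N2, C3 and C8, fused to the carbon ring along C8-C3, with no formal charges. C3 now bears N2 beside the acetoxy group, and C8 bears O1 beside its hydrogen; both are drawn as defined stereocentres.

B3LYP-D3(BJ)/def2-SVP, gas phase, for energies, geometries and harmonic frequencies alike; in this class two molecules meet at the saddle point, and both barriers count from the separated molecules. Zero-point energy is what a molecule's vibrations keep at absolute zero; a barrier takes in its change from starting point to saddle point. 30.4 kcal/mol in electronic energy, 31.1 kcal/mol with zero-point energy: a correction of +0.7 kcal/mol. Four in five of 76 counted reactions of the class show a correction from +0.5 kcal/mol to +1.1 kcal/mol, median +0.8 kcal/mol. Among these reactions a correction of +0.8 kcal/mol brought the electronic barrier to the one with zero-point energy, within a margin of 0.3 kcal/mol, in at least four cases in five. For this reaction the sum is 31.2 kcal/mol, the computed barrier 31.1 kcal/mol: a gap of 0.1 kcal/mol, inside the margin.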